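At the reactant end of the path two separate molecules lie side by side, the azide `N#CC[N:2]=[N+:6]=[N-:3]` and the alkene `CC(=O)O[CH:7]=[C:5](C)C`. In the azide, N2 carries the cyanomethyl group and is joined to the central nitrogen N6, which bears the formal positive charge; N6 is joined in turn to the terminal nitrogen N3, which bears the formal negative charge. In the alkene, C7 carries the acetoxy group and one hydrogen, and C5 carries two methyl groups. The product `CC(=O)O[C@@H:7]1[N:2](CC#N)[N:6]=[N:3][C:5]1(C)C` holds a ring of five atoms, made up of C7, N2, N6, N3 and C5. Reading the two sides against each other gives the list of changes. N2-C7 forms and N3-C5 forms. C7-C5 drops to a single bond, and N2-N6 drops to a single bond as well. The substituted nitrogen thus ends up on the carbon with the acetoxy group, and the terminal nitrogen on the carbon with the two methyl groups.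

Several things remain open once the drawing is done. How high does the energy stand along the way? Where on the path does the transition state lie? At what point does each of the two new bonds reach the middle of its change? Does the path run through in one piece, or does it pause?

Two conventions are needed for what comes next. As to the bonding measures, charges are IAO charges and bond orders are Wiberg bond orders in the IAO basis. As to the energies, unless something else is named, an energy here is an electronic energy at B3LYP-D3(BJ)/def2-SVP in the gas phase, and a barrier is counted from the complex of the two partners.

The place to look on the way up is the pair of gaps between the ends of the azide and the two alkene carbons. 24% into the stretch of the path in which the bonds change, the electronic energy at B3LYP-D3(BJ)/def2-SVP in the gas phase stands at 17.3 kcal/mol above the complex of the two partners; N2-C7 is 2.36 Å long (bond order 0.15), N3-C5 is 2.28 Å long (0.19).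

The next thing to locate is the top of the profile. In the calculation, the transition state comes at 39% of the stretch of the path in which the bonds change, and judged by how far the bond changes have come, the transition state is early. The reacting atoms form a ring of five atoms there. The top of the profile corresponds to a barrier of 19.1 kcal/mol in electronic energy above the complex of the two partners at B3LYP-D3(BJ)/def2-SVP in the gas phase. A single-point energy on the same geometries yields a barrier of 23.7 kcal/mol in electronic energy above the complex of the two partners at ωB97M-V/def2-TZVP//B3LYP-D3(BJ)/def2-SVP in the gas phase.

Beyond the top, the question is where each new bond passes the midpoint of its change. For the bond to the carbon with the methyl groups, N3-C5 reaches half of its change at 48% of the stretch of the path in which the bonds change. For the bond to the carbon with the acetoxy group, N2-C7 reaches half of its change at 59% of that stretch. On the question of a pause, the path has a single stage.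

What remains is the product side, where the same two contacts between nitrogen and carbon are again the thing to inspect, now beside the energy that is left. 77% into the stretch of the path in which the bonds change, the electronic energy at B3LYP-D3(BJ)/def2-SVP in the gas phase stands at 3.3 kcal/mol above the complex of the two partners; N2-C7 is 1.86 Å long (bond order 0.69), N3-C5 is 1.67 Å long (0.82).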